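Which groups sit on and next to the reacting atoms in `C/[N:6]=[C:2](\C)[O:4][c:8]1ccccc1-c1ccoc1>>C[N:6]([C:2](C)=[O:4])[c:8]1ccccc1-c1ccoc1`? The step drawn here, read from left to right, is a Chapman rearrangement.

The reactant is an aryl imidate. C2 carries a methyl group, a double bond to N6 and a single bond to O4. N6 carries a second methyl group beside its double bond to C2. O4 is bonded to C2 and to C8, and it links the imidate carbon to a benzene ring. C8 is a carbon of that ring. The ring carbon next to C8 bears a furan ring, bound through a carbon that is not adjacent to the furan oxygen.

Which atom does the benzene ring hold on to? C8 stays in the ring and changes its partner: C8-N6 forms and C8-O4 breaks. The two methyl groups, the furan ring and the other benzene carbons keep their bonds as drawn.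

What happens to the two bonds at C2? O4-C2 rises to a double bond. C2-N6 drops to a single bond. C2 keeps its methyl group.

What is new in the product? `C[C:2](=[O:4])[N:6](C)[c:8]1ccccc1-c1ccoc1` is a tertiary amide. O4 is now a carbonyl oxygen on C2, and N6 bears three carbon groups: the carbonyl carbon C2, its methyl group and the benzene ring through C8.

Does a new ring appear? The benzene and furan rings are the two rings of both structures.

The geometries come from B3LYP-D3(BJ)/def2-SVP; the barriers, electronic energies in the gas phase, count from the reactant at its lowest located minimum. This step's barrier reads 40.4 kcal/mol at B3LYP/def2-SVP and 40.0 kcal/mol at B3LYP-D3(BJ)/def2-SVP, a move by -0.4 kcal/mol. Eight of ten of the 102 steps of its class computed alike show a move between -1.2 kcal/mol and +0.2 kcal/mol, with a median of -0.3 kcal/mol: this step lies inside that span. A small median move, -0.3 kcal/mol: on a next step of this class computed alike allow for 0.9 kcal/mol around the barrier at B3LYP/def2-SVP with the median added: so near the sum came to the barrier at B3LYP-D3(BJ)/def2-SVP in eight of ten or more of these steps. On this step itself 40.4 kcal/mol with the median added gives 40.1 kcal/mol, 0.1 kcal/mol from the 40.0 kcal/mol at B3LYP-D3(BJ)/def2-SVP: within that allowance.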